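`C/[N:5]=[N+:1](\C)[N-:8]C(=O)C(F)(F)F.FC(F)(F)[C:7]#[CH:2]`

What happens to the barrier of this ring closure when the group on C7 is a trifluoromethyl group in place of a methyl group? The common partner is `C/[N:5]=[N+:1](\C)[N-:8]C(=O)C(F)(F)F`, with N5, N1 and N8 in a chain. As drawn, N1 bears the formal positive charge and N8 the formal negative charge, and N8 also carries a trifluoroacetyl group. This partner meets `FC(F)(F)[C:7]#[CH:2]` in the trifluoromethyl member and `C[C:7]#[CH:2]` in the methyl member. In each reaction N5-C7 and N8-C2 form, and the product ring holds five atoms: N5, N1, N8, C2 and C7. The varied group stands directly on C7, an atom that gains a bond. C2, next to it, carries a hydrogen and gains the other new bond. Nothing else differs between the two reactions.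

How high is the barrier in each case? Does the change at C7 show at N5-C7 alone, or also at N8-C2, one atom away? What charges do the reacting atoms carry at the transition state?

What follows is electronic energy at ωB97M-V/def2-TZVP on geometries from B3LYP-D3(BJ)/def2-SVP in the gas phase wherever nothing else is named, with each barrier counted from the separated molecules. In the calculation, going from the methyl member to the trifluoromethyl member lowers the barrier in electronic energy above the separated molecules at ωB97M-V/def2-TZVP//B3LYP-D3(BJ)/def2-SVP in the gas phase by 6.7 kcal/mol, from 14.6 kcal/mol to 7.9 kcal/mol. For comparison, the barrier in electronic energy above the separated molecules at B3LYP-D3(BJ)/def2-SVP in the gas phase for the trifluoromethyl member, 1.7 kcal/mol, is lower than that for the methyl member, 8.3 kcal/mol.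

Charges are IAO charges and bond orders are Wiberg bond orders in the IAO basis, at B3LYP-D3(BJ)/def2-SVP. Start with the bond on the substituted atom. The optimised structures have N5-C7 at 2.15 Å at the transition state of the methyl member and N5-C7 at 2.18 Å at the transition state of the trifluoromethyl member. The next bond to ask about is N8-C2, at the neighbouring atom. N8-C2 at the transition state of the methyl member, 2.16 Å, is longer than that bond at the transition state of the trifluoromethyl member, 2.11 Å.

Within each member, how evenly do the two new bonds change? N5-C7 at the transition state of the methyl member, 2.15 Å, and N8-C2, 2.16 Å, are about the same, and at the transition state of the methyl member, N5-C7 and N8-C2 are about equally far along. N8-C2 at the transition state of the trifluoromethyl member, 2.11 Å, is shorter than N5-C7, 2.18 Å, and at the transition state of the trifluoromethyl member, N8-C2 and N5-C7 are about equally far along. Along the reaction path, the transition state is early in both members. At the end of the path stands the ring product, and the reaction energy in electronic energy between the separate, relaxed molecules of the two sides at ωB97M-V/def2-TZVP//B3LYP-D3(BJ)/def2-SVP in the gas phase for the trifluoromethyl member, -65.2 kcal/mol, is lower than that for the methyl member, -59.7 kcal/mol.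

Back at the transition state, what charges sit on the atoms of the new bond at C7? The charge on N5 at the transition state of the methyl member, -0.18 e, and that at the transition state of the trifluoromethyl member, -0.18 e, are about the same, and the charge on C7 at the transition state of the methyl member, -0.02 e, is more positive than that at the transition state of the trifluoromethyl member, -0.12 e. The other new bond has N8 at one end, with a charge of -0.26 e on N8 at the transition state of the methyl member beside a charge of -0.24 e on N8 at the transition state of the trifluoromethyl member. And at C2, the neighbour of the group that was changed? The charge on C2 at the transition state of the trifluoromethyl member, -0.12 e, is more positive than that at the transition state of the methyl member, -0.20 e.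

Does the charge on C2 at the transition state go along with the barrier in this pair?

In this pair the lower barrier in electronic energy above the separated molecules at ωB97M-V/def2-TZVP//B3LYP-D3(BJ)/def2-SVP in the gas phase goes with the less negative charge on C2 at the transition state.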